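A: Start with the pyridine ring of `[N-]=[N+]=Nc1ncccc1OC(F)(F)F`: an azide group sits on the carbon next to the ring nitrogen, and the trifluoromethoxy group sits on the next ring carbon along. With labels, the step is `FC(F)(F)Oc1ccc[n:9][c:4]1[N:2]=[N+:3]=[N-:6]>>FC(F)(F)Oc1ccc[n:9]2[n:6][n:3][n:2][c:4]12`.

B: Which atom is which in the azide chain?

A: N2 is the azide nitrogen bonded to C4, N3 is the central nitrogen and N6 is the terminal one. As drawn, N3 carries a formal plus charge and N6 a formal minus charge. C4 stands directly beside the ring nitrogen N9.

B: And what does the drawing ask of these atoms?

A: N6 ends up bonded to N9, so N9-N6 forms. Nothing is drawn as breaking. C4 stays bonded to N2, N2 stays bonded to N3, and N3 stays bonded to N6, so the chain of three nitrogens stays intact in `FC(F)(F)Oc1cccn2nnnc12`.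

B: So reactant and product are isomers?

A: Yes: the same atoms with one new connection. The product as drawn has a five-membered ring fused to the six-membered pyridine ring, and it bears no formal charges.

B: Where does the trifluoromethoxy group stand in that product?

A: It stands on the same ring carbon, beside C4, and none of its bonds change. N9 now has three bonded neighbours: C4, N6 and a ring carbon.

B: How high is the barrier on the way to N9-N6?

A: Each number in a solvent rests on single points at the gas-phase geometries, in electronic energy at B3LYP-D3(BJ)/def2-SVP, and is set against the gas phase; the barrier is counted from the minimum at the reactant end of the path; up to 0.5 kcal/mol counts as about the same. For this closure the calculation finds a barrier of 22.5 kcal/mol in the gas phase. In acetonitrile the conductor-like model lowers the barrier by 1.4 kcal/mol and SMD lowers it by 2.2 kcal/mol. In toluene the conductor-like model lowers the barrier by 0.6 kcal/mol and SMD lowers it by 1.3 kcal/mol. Of the two solvents in the conductor-like model, acetonitrile gives the lower barrier, by 0.8 kcal/mol. The charges are IAO charges.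

B: The labelled atoms, as drawn, are the ring nitrogen N9, the ring carbon C4 and the azide nitrogens N2, N3 and N6, and the bonds that change at them are N9-N6, the new bond, along with C4-N2, N2-N3 and N3-N6.

A: The labelled atoms bear 0.37 e less charge, whatever its sign, at the transition state than at the reactant end of the path. Take 100 steps computed alike whose labelled atoms bear over 0.10 e less charge, signs aside, at the transition state: acetonitrile in the conductor-like model lowers the barrier in 31 of them, leaves it about the same in 36 and raises it in 33; this step is among the 31 with the lower barrier; in SMD acetonitrile lowers this step's barrier.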